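Picture what the forecaster had in front of it: the two drawn molecules, the list of bonds that change, the method and the question. It had no geometry, no energy and no bond order. You can read the same drawings. Partner A is `[H]/[N:5]=[C:1]1/CO1`, which bears C1 and N5, and partner B is `[CH3:8][CH2:9][NH:6]N`, which bears H8, N6, C8 and C9. In partner A a ring of three atoms carries an exocyclic imine. In partner B an ethyl group hangs on a hydrazine nitrogen. N6-C1 forms and N5-H8 forms, while C8-H8 breaks and C9-N6 breaks, and ethylene leaves. The reacting atoms make a ring of six atoms at the transition state.

How did the forecaster argue about the barrier? The forecaster reasoned that the imine carbon on the small ring would be unusually electrophilic, and that attack by the hydrazine nitrogen should be eased as this carbon goes from trigonal to tetrahedral. Against this, it reasoned that a bond from an unactivated methyl carbon to hydrogen would have to break in the same step as a single bond from carbon to nitrogen. The forecaster thought that the transfer of hydrogen to a nitrogen would get scant polar help, and it concluded that the cost would lie above ordinary pericyclic additions. For the geometry, the forecaster expected the bond to hydrogen to be partly stretched, and it expected the bond from carbon to nitrogen to be the longer one of the two. The forecaster judged that breaking and forming would be roughly balanced and that the overall energy change would be small, so it expected a central transition state.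

Now to the optimised saddle point, and you can take the bonds one at a time. What has become of the bond to hydrogen? Starting from a C8-H8 distance of 1.10 Å at the reactant end of the path, the calculation finds a C8-H8 distance of 1.50 Å at the transition state. The forecast of 1.35 Å for C8-H8 came out 0.15 Å too short, which counts as a hit. And the bond that releases ethylene? Its starting value is a C9-N6 distance of 1.46 Å at the reactant end of the path, and the saddle point has a C9-N6 distance of 1.69 Å at the transition state. On this length, the forecast of 2.00 Å for C9-N6 came out 0.31 Å too long.

How far has each bond come? A word on definitions: charges are IAO charges and bond orders are Wiberg bond orders in the IAO basis, at B3LYP-D3(BJ)/def2-SVP. In these terms N6-C1 has covered 85% of the way to its product bond order at the transition state, and C9-N6 has covered 32% of the way to its product bond order. The hydrogen sits in between: C8-H8 has covered 58% of the way to its product bond order, and N5-H8 has covered 55% of the way to its product bond order. Over the whole set, the four forming and breaking bonds have made 58% of their change in bond order on average. As for where the saddle point lies, the blind forecast that the transition state would be central holds: the saddle point is central.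

That leaves the energy. You need the convention once: the level is ωB97M-V/def2-TZVP//B3LYP-D3(BJ)/def2-SVP in the gas phase and the energies are given in electronic energy, unless something else is named; a barrier is counted from the complex of the two partners. The two ends of the path are separated by a reaction energy of 0.7 kcal/mol in electronic energy between the minima at the two ends of the path at ωB97M-V/def2-TZVP//B3LYP-D3(BJ)/def2-SVP in the gas phase. How high is the climb? The computed path has a barrier in electronic energy above the complex of the two partners at ωB97M-V/def2-TZVP//B3LYP-D3(BJ)/def2-SVP in the gas phase that comes to 50.6 kcal/mol. The blind forecast of 38.0 kcal/mol for the barrier in electronic energy above the complex of the two partners at ωB97M-V/def2-TZVP//B3LYP-D3(BJ)/def2-SVP in the gas phase came out 12.6 kcal/mol too low.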